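`C[N+:7](C)([O-:8])[CH2:2]/[CH:6]=[CH:9]/C=O`

The bonds to be made and broken are C9-O8 and C2-N7, between the labelled atoms of `C[N+:7](C)([O-:8])[CH2:2]/[CH:6]=[CH:9]/C=O>>C[N:7](C)[O:8][C@H:9](C=O)[CH:6]=[CH2:2]`. As drawn, from left to right, this step is a [2,3]-Meisenheimer rearrangement of an allylic amine oxide. The reactant is an amine oxide: N7 bears a positive formal charge and O8 a negative one, and two methyl groups sit on N7. Its carbon chain runs from the methylene carbon C2 through a trans double bond between C6 and C9 to an aldehyde group on C9. The product is a hydroxylamine ether. C9-O8 forms and C2-N7 breaks, which leaves C2 as the terminal carbon of a vinyl group. C6-C2 rises to a double bond, and C9-C6 drops to a single bond. The formal charges on N7 and O8 are absent from the product. C9 now holds O8, the aldehyde group, C6 and one hydrogen, and the product is drawn as a single stereoisomer with C9 as its stereocentre. For both reaction energies the reactant side's energy is taken off the product side's: a difference between the reactant and the product, each at its lowest located minimum; throughout this class one molecule becomes another; the level is B3LYP-D3(BJ)/def2-SVP in the gas phase, for geometries and harmonic frequencies too. A correction of -1.1 kcal/mol leads from this step's reaction energy of -9.8 kcal/mol in electronic energy to -10.9 kcal/mol with zero-point energy. The correction is a change in zero-point energy, the energy that every vibration keeps even at absolute zero: no molecule is gained or lost here, so the correction reflects stiffer or softer vibrations, not more or fewer of them. Whatever the class, over 17,607 computed steps in which one molecule becomes another, the largest with 26 non-hydrogen atoms, the corrections have 0.0 kcal/mol as their median, and four in five of them lie from -0.9 kcal/mol to +1.9 kcal/mol; without a class to go by, the rule by the count of molecules gives the estimate: the electronic reaction energy itself, with a margin of 1.9 kcal/mol. Narrowed to this class (91 counted steps) the median correction is -0.6 kcal/mol and four in five fall between -1.0 kcal/mol and -0.1 kcal/mol; the step told here stands under that range. The reaction energy with zero-point energy of a further step of this class is estimated as its electronic reaction energy less 0.6 kcal/mol, the margin being 0.5 kcal/mol, and at least four in five of the counted corrections lie that near the median; it is the correction's spread that the margin measures: how accurate the reaction energy is at this level is another matter; a class whose margin is over half of its median (0.5 kcal/mol on 0.6 kcal/mol) settles the correction's sign in four cases of five and leaves its size between -1.0 kcal/mol and -0.1 kcal/mol: the sign carries over, the amount does not. Here the rule by the count of molecules leaves -9.8 kcal/mol as it stands, and the calculation gives -10.9 kcal/mol: a gap of 1.1 kcal/mol, inside that rule's margin of 1.9 kcal/mol. The class's rule, worked likewise: -9.8 kcal/mol less 0.6 kcal/mol gives -10.4 kcal/mol, and that lies 0.5 kcal/mol from the computed -10.9 kcal/mol, inside the class's margin of 0.5 kcal/mol; of the two the class's rule lands nearer; a step beyond the end of the class's range that lies nearer the median can still lie inside the class's margin, which is that range's longer side.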